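On seeing the structures, the forecaster thought of a ring closure in which a four-carbon chain adds across a carbon-oxygen double bond. The drawn reaction is `CO[C:1]([C:5](C)=[CH2:4])=[CH2:3].[CH2:7]=[O:2]>>CO[C:1]1=[C:5](C)[CH2:4][CH2:7][O:2][CH2:3]1`. Before anything else the two molecules need names: partner A is `[CH2:4]=[C:5](C)[C:1](=[CH2:3])OC`, which bears C1, C3, C4 and C5, and partner B is `[CH2:7]=[O:2]`, which bears O2 and C7. As drawn, C4-C7 forms and C3-O2 forms, and the product `COC1=C(C)CCOC1` holds a six-membered ring.

What has to be known to guess a barrier from this alone? The forecaster reasoned that the methoxy group on C1 would push electron density mainly toward C3. It thought that C4 would be the weaker nucleophilic end, next to a carbon that bears only a methyl group. The forecaster judged C7 to be the electrophilic atom of the carbonyl partner, and it reasoned that the path asked about would join that atom to C4. The forecaster concluded that the methoxy group would give no help to the key bond, so the barrier should be that of a poorly paired addition. For the geometry, the forecaster expected the carbon-carbon contact to be the tighter of the two and the carbon-oxygen contact to be the longer one. It reasoned that both distances would stay above their final values, so the transition state should be central.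

Which distances does the saddle point have? It is identified by a single imaginary frequency of 567i cm-1. The optimised structure has a C4-C7 distance of 1.92 Å at the transition state, against a C4-C7 distance of 1.52 Å at the product end of the path. On that contact, the blind forecast of 2.05 Å for C4-C7 at the transition state came out 0.13 Å too long, which counts as a hit. The other new bond is the one to oxygen, and here the geometry shows a C3-O2 distance of 2.15 Å, against a C3-O2 distance of 1.41 Å at the product end of the path. The blind forecast of 2.25 Å for C3-O2 at the transition state came out 0.10 Å too long, which counts as a hit.

Distances alone say nothing about how much bonding there is, and a second measure is needed. A word on definitions: by bond order is meant the Wiberg bond order in the IAO basis, by charge the IAO charge, at B3LYP-D3(BJ)/def2-SVP. By that measure C4-C7 stands at 54% of its change in bond order at the transition state, and C3-O2 stands at 30% of its change in bond order. In the imaginary mode, C4-C7 makes up 73% of the stretching of the two forming bonds in the imaginary mode. What of the pair as a whole? The analysis finds that on average the two forming bonds stand at 42% of their change in bond order at the transition state, with a synchronicity of 0.72 at the transition state. As to where on the path the saddle point lies, the blind forecast that the transition state would be central holds: the saddle point is central.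

In which direction do electrons move between the two molecules? The orbital energies say that the gap from the HOMO of partner B to the LUMO of partner A at B3LYP-D3(BJ)/def2-SVP, 7.0 eV, is larger than the gap from the HOMO of partner A to the LUMO of partner B at B3LYP-D3(BJ)/def2-SVP, 4.8 eV. The charges add that partner A has given up 0.25 e of charge at the transition state.

How high is the climb, and how much does the answer depend on the method? A convention has to be fixed for that: the level is ωB97M-V/def2-TZVP//B3LYP-D3(BJ)/def2-SVP in the gas phase and the energies are given in electronic energy, unless something else is named; a barrier is counted from the separated molecules. The product side is settled by a reaction energy in electronic energy between the separate, relaxed molecules of the two sides at ωB97M-V/def2-TZVP//B3LYP-D3(BJ)/def2-SVP in the gas phase that comes to -27.4 kcal/mol. A continuum medium can be tested too: going from the gas phase to the SMD (solvation model based on density) continuum model of acetonitrile at B3LYP-D3(BJ)/def2-SVP, in electronic energy, lowers the barrier, counted from the separated molecules, by 1.3 kcal/mol. Among the functionals, the geometry level itself yields a 19.3 kcal/mol barrier in electronic energy above the separated molecules at B3LYP-D3(BJ)/def2-SVP in the gas phase. A range-separated functional in the triple-zeta basis yields a 25.4 kcal/mol barrier in electronic energy above the separated molecules at ωB97X-D/def2-TZVP//B3LYP-D3(BJ)/def2-SVP in the gas phase. The reference value of this text is a 25.5 kcal/mol barrier in electronic energy above the separated molecules at ωB97M-V/def2-TZVP//B3LYP-D3(BJ)/def2-SVP in the gas phase. Against that number, the blind forecast of 22.0 kcal/mol for the barrier in electronic energy above the separated molecules at ωB97M-V/def2-TZVP//B3LYP-D3(BJ)/def2-SVP in the gas phase came out 3.5 kcal/mol too low.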